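`C1CC1[C:2]#[N+:8][O-:1].COC[C:6]#[CH:3]`

Question: what separates the barrier of this step between two kinds of calculation, how does the step stand among its class, and what is to be allowed for on a next step of that class? A cyclopropyl group stands on C2 of `C1CC1[C:2]#[N+:8][O-:1]`, and C2 is joined by a triple bond to N8, which carries the formal positive charge; O1 on N8 carries the formal negative charge. A methoxymethyl group stands on C6 of `COC[C:6]#[CH:3]`, and C3, the other alkyne carbon, bears one hydrogen. The reaction as drawn is `C1CC1[C:2]#[N+:8][O-:1].COC[C:6]#[CH:3]>>COC[c:6]1[o:1][n:8][c:2](C2CC2)[cH:3]1`. As drawn, from left to right, this step is a 1,3-dipolar cycloaddition of a nitrile oxide to an alkyne. C2-C3 forms between the carbon of the nitrile oxide and the terminal alkyne carbon. O1-C6 forms between the oxygen and the alkyne carbon that bears the methoxymethyl group. C2-N8 and C3-C6, both drawn triple in the reactants, each become a ring bond of the product `COC[c:6]1[cH:3][c:2](C2CC2)[n:8][o:1]1`, a new five-membered ring of O1, N8, C2, C3 and C6 with no formal charges; in it C2 bears the cyclopropyl group, C6 the methoxymethyl group, and C3 its hydrogen. Geometries from B3LYP-D3(BJ)/def2-SVP; on them electronic energies in the gas phase, barriers from the separated molecules. 13.4 kcal/mol at B3LYP/def2-SVP, 8.1 kcal/mol at B3LYP-D3(BJ)/def2-SVP: this step's barrier moves by -5.3 kcal/mol between the two. Over 138 steps of the class, computed alike, that change has a median of -6.9 kcal/mol; its middle eight tenths run from -8.5 kcal/mol to -5.2 kcal/mol: this step lies inside that span. The barrier at B3LYP/def2-SVP with the class's median added came within 1.7 kcal/mol of the barrier at B3LYP-D3(BJ)/def2-SVP in eight of ten or more of these steps: allow for as much on a next step of the class. On this step itself the barrier at B3LYP/def2-SVP lies 5.3 kcal/mol from the one at B3LYP-D3(BJ)/def2-SVP; the median added brings it to 6.5 kcal/mol, 1.6 kcal/mol away: within the allowance. This step is not among the 138 steps counted.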